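I start with what is drawn. The reactant is `O1[CH-:3][NH+:5]=[N:1][CH2:8]1`, a five-membered ring. An oxygen sits between C3 and C8. C3 carries a formal negative charge and one hydrogen. Its neighbour N5 carries a formal positive charge and a hydrogen of its own. N5 is drawn doubly bonded to N1. N1 is joined to C8, a methylene carbon, and H8 is one of its hydrogens.

Now the product, `O1[CH2:3][NH:5][N:1]=[CH:8]1`. The former H8 stands on C3. So C8-H8 breaks and C3-H8 forms. The formal charges are gone. C8-N1 rises to a double bond. The bond between the two nitrogens is now drawn single.

I trace the atoms that take part at the saddle point. They form a ring of four atoms. One hydrogen moves, and the ring skeleton stays connected as it was.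

Next I need energies, and I fix the convention: energies are given in electronic energy at B3LYP-D3(BJ)/def2-SVP in the gas phase, unless something else is named, and a barrier is counted from the minimum at the reactant end of the path. The saddle point and the minima on both sides were optimised there, and the other levels are single points on those geometries.

How high is the climb for this hydrogen shift? The calculation gives a barrier of 33.4 kcal/mol in electronic energy above the minimum at the reactant end of the path at B3LYP-D3(BJ)/def2-SVP in the gas phase. Where does the path end? The calculation gives a reaction energy of -29.5 kcal/mol in electronic energy between the minima at the two ends of the path at B3LYP-D3(BJ)/def2-SVP in the gas phase.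

What does the dispersion term do here? I take the same functional and basis set, with that term left out. That gives a barrier of 33.5 kcal/mol in electronic energy above the minimum at the reactant end of the path at B3LYP/def2-SVP//B3LYP-D3(BJ)/def2-SVP in the gas phase. For the shift, at B3LYP-D3(BJ)/def2-SVP, in electronic energy, the D3(BJ) dispersion term moves the barrier, counted from the minimum at the reactant end of the path, by 0.1 kcal/mol, which counts as about the same. The end of the path comes out as a reaction energy of -29.5 kcal/mol in electronic energy between the minima at the two ends of the path at B3LYP/def2-SVP//B3LYP-D3(BJ)/def2-SVP in the gas phase.

Then I change functional and basis set. How much does the number move? The calculation gives a barrier of 33.3 kcal/mol in electronic energy above the minimum at the reactant end of the path at M06-2X/def2-TZVP//B3LYP-D3(BJ)/def2-SVP in the gas phase. For the end of the path it gives a reaction energy of -32.0 kcal/mol in electronic energy between the minima at the two ends of the path at M06-2X/def2-TZVP//B3LYP-D3(BJ)/def2-SVP in the gas phase. As for the barrier's shift, going from B3LYP-D3(BJ)/def2-SVP to M06-2X/def2-TZVP//B3LYP-D3(BJ)/def2-SVP, in electronic energy in the gas phase, moves the barrier, counted from the minimum at the reactant end of the path, by 0.1 kcal/mol, which counts as about the same.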